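`C[C:8]#[N+:3][N-:7]/[C:2](C)=[N:4]/c1cccnc1`

Which bonds have to be made and broken among C8, N3, N7, C2 and N4 in `C[C:8]#[N+:3][N-:7]/[C:2](C)=[N:4]/c1cccnc1>>C[c:8]1[n:3][n:7][c:2](C)[n:4]1-c1cccnc1`? As drawn, from left to right, this step is a ring closure of an N-imidoyl nitrile imine to a 4H-1,2,4-triazole. Start on the left, where you have a single open-chain molecule with two formal charges, plus on N3 and minus on N7. You will see that C8 is triply bonded to N3 and that C2 is doubly bonded to N4. Now look to the right, where you have a single neutral molecule built on a ring of five atoms. Where have the formal charges gone? Neither N3 nor N7 bears one on the product side. What is new there? The bond C8-N4 forms, joining the two ends of the chain, and it is the one new connection between atoms. What is gone? You lose no connection between two atoms; the other changes lie in how the existing bonds are drawn. Write the ring with alternating bonds and you can read them off. C2-N4 drops to a single bond. N7-C2 rises to a double bond. C8-N3, a triple bond on the left, is a double bond on the right. And what sits at the reacting atoms? C8 carries a methyl group, C2 carries another, and N4 carries a pyridyl group through one of its ring carbons. Each reaction energy is the difference between the reactant and the product, each at its lowest located minimum: what the product side has, less what the reactant side has; in this class one molecule becomes another; the geometries, the harmonic frequencies and the energies all come from one level, B3LYP-D3(BJ)/def2-SVP in the gas phase. In electronic energy the reaction energy is -49.8 kcal/mol, with zero-point energy -47.7 kcal/mol: this step's correction comes to +2.1 kcal/mol. The correction is a change in zero-point energy, the energy that every vibration keeps even at absolute zero: no molecule is gained or lost here, so the correction reflects stiffer or softer vibrations, not more or fewer of them. Class aside, over 14,077 computed steps in which one molecule becomes another, none larger than 26 non-hydrogen atoms, the corrections have their median at 0.0 kcal/mol; -0.9 kcal/mol to +1.8 kcal/mol holds four in five; a step of an unknown class can go by its electronic reaction energy alone, give or take 1.8 kcal/mol. In this class by itself 33 steps are counted: a median correction of +2.3 kcal/mol, with four in five from +2.1 kcal/mol to +2.9 kcal/mol; this step's own correction lies at the lower end of that range. To estimate the reaction energy with zero-point energy of a further step of this class, add 2.3 kcal/mol to its electronic reaction energy and allow 0.6 kcal/mol, as far as that range reaches from the median; such a margin covers the correction alone and says nothing of how accurate either reaction energy is. This step by the coarser rule: -49.8 kcal/mol unchanged, against -47.7 kcal/mol from the calculation, a gap of 2.1 kcal/mol, outside that rule's margin of 1.8 kcal/mol. With the class known, -49.8 kcal/mol plus 2.3 kcal/mol comes to -47.5 kcal/mol, which leaves 0.2 kcal/mol to the computed -47.7 kcal/mol, inside the class's margin of 0.6 kcal/mol; on this step the class's rule is the closer of the two. On the same geometries the more reliable ωB97M-V/def2-TZVP gives this step an electronic reaction energy of -57.4 kcal/mol.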